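`[H]/N=[C:5]1\[C:8](=C)[C:6]1(C)[CH2:4]C`

The reactant has a ring of three atoms: C5, C8 and C6. C5 carries the imine nitrogen with its hydrogen. C8 carries an exocyclic methylene group. C6 carries a methyl group and an ethyl group, and C4 is the ethyl carbon attached to the ring. The reaction as drawn is `[H]/N=[C:5]1\[C:8](=C)[C:6]1(C)[CH2:4]C>>C=[C:8]([CH2:4]C)[C:6](C)=[C:5]=N`.

Which bonds must change? C5-C8 breaks and the ring opens. C6-C4 breaks and C4-C8 forms, so the ethyl group moves from C6 to C8. C6-C5 rises to a double bond, and in the drawn product C5 has double bonds to both C6 and the nitrogen.

What might one expect from these structures? One would expect C5-C8 to be the bond whose cleavage pays best. The forecaster reasoned that C5 could lean on the nitrogen once this bond stretched. It reasoned that the shift of C4 would need an electron-poor terminus, and that such a terminus would appear only once C5-C8 had opened. The forecaster expected a path in two stages, with C5-C8 changing ahead of C4-C8. The forecaster argued that a carbon-carbon bond would have to break with no outside reagent, so the barrier should be high. It thought that the opening of the ring should still keep the barrier under a plain bond dissociation. The forecaster expected the product to lie below the reactant, and it judged that the transition state should be central.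

What follows is electronic energy at B3LYP-D3(BJ)/def2-SVP in the gas phase wherever nothing else is named, with each barrier counted from the minimum at the reactant end of the path. The charges are IAO charges and the bond orders are of Wiberg's kind, in the IAO basis.

Take the two bonds at C4. 27% into the stretch of the path in which the bonds change, the electronic energy at B3LYP-D3(BJ)/def2-SVP in the gas phase stands at 73.4 kcal/mol above the minimum at the reactant end of the path; C4-C8 is 2.00 Å long (bond order 0.22), C6-C4 is 2.00 Å long (0.58), C5-C8 is 1.47 Å long (0.95).

Where does the transition state lie? The transition state lies at 43% of the stretch of the path in which the bonds change. The blind forecast that the transition state would be central holds: the three forming and breaking bonds have made 48% of their change in bond order at the transition state, on average: by that measure (under 40% early, over 60% late) it is central; where it lies on the way, in per cent of the stretch, is another measure.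

How high is that saddle point? At the saddle point stands a barrier in electronic energy above the minimum at the reactant end of the path at ωB97M-V/def2-TZVP//B3LYP-D3(BJ)/def2-SVP in the gas phase that comes to 87.2 kcal/mol. Next to it stands a barrier in electronic energy above the minimum at the reactant end of the path at B3LYP-D3(BJ)/def2-SVP in the gas phase that comes to 85.5 kcal/mol. The blind forecast of 39.0 kcal/mol for the barrier in electronic energy above the minimum at the reactant end of the path at B3LYP-D3(BJ)/def2-SVP in the gas phase was 46.5 kcal/mol too low.

Do the bonds change together or one after the other? The blind forecast that the path would run in two stages does not hold: along the path the bonds change in one stage. Now the sequence. The forecast that C5-C8 would change before C4-C8 along the path does not hold: along the path C4-C8 changes before C5-C8. Each of the three bonds has its own midpoint: C4-C8 is half changed at 40% of the stretch of the path in which the bonds change; C6-C4 is half changed at 32% of that stretch; C5-C8 is half changed at 73% of that stretch.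

Turn once more to the ring bond C5-C8. 98% into the stretch of the path in which the bonds change, the electronic energy at B3LYP-D3(BJ)/def2-SVP in the gas phase stands at 18.4 kcal/mol above the minimum at the reactant end of the path; C4-C8 is 1.51 Å long (bond order 0.99), C6-C4 is 2.40 Å long (0.01), C5-C8 is 1.99 Å long (0.16). At 98% of that stretch the path is not yet at its end: the energy there lies 38.7 kcal/mol above the minimum at the product end of the path. The calculation gives a reaction energy in electronic energy between the minima at the two ends of the path at B3LYP-D3(BJ)/def2-SVP in the gas phase that comes to -20.3 kcal/mol.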